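`C[C@@H:4]([OH:9])[CH2:6]OC=O`

What sits on the reacting atoms? C4 bears a methyl group, the hydroxyl oxygen O9 and the hydrogen H4. Its neighbour C6 bears the ester oxygen, the hydrogen H6 and one further hydrogen, and the hydroxyl hydrogen is H9. The step as drawn is `C[C@@H:4]([OH:9])[CH2:6]OC=O>>C[C:4](=[O:9])[CH2:6]OC=O.[H][H]`.

What has to change? H9 and H6 leave as a hydrogen molecule, so the H9-H6 bond forms while the O9-H9 and C6-H6 bonds break. H4 moves from C4 to C6, so C4-H4 breaks and C6-H4 forms. C4-O9 rises to a double bond, which leaves a ketone at C4.

The forecaster reasoned that the barrier would have to pay for three breaking bonds and two forming ones in a single transition state. It reasoned that the hydrogen shift from C4 to C6 would add to that cost. The forecaster thought that the ester oxygen would make C6 a poorer acceptor of a hydride. H4 should sit roughly bridging C4 and C6 because a bridging hydride should be most comfortable near the midpoint. The forecaster reasoned that H6 would have to be pulled away from C6 to get close to H9. The forecaster concluded that C6-H6 would have lost the larger fraction of its bond order and that it would be further along than C4-H4.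

What does the saddle point look like? The optimised structure has a ring of six reacting atoms and shows lengths of 0.85 Å for H9-H6 and 1.71 Å for C6-H4 and 2.06 Å for C6-H6 and 1.19 Å for C4-H4 and 1.57 Å for O9-H9 at the transition state. The forecast of 1.55 Å for C6-H6 was 0.51 Å too short. On the migrating hydrogen, the forecast of 1.40 Å for C4-H4 was 0.21 Å too long. What were these two bonds to begin with? The path opens with a C6-H6 distance of 1.10 Å at the reactant end of the path and a C4-H4 distance of 1.10 Å.

How far has each bond come? Here by bond order is meant the Wiberg bond order in the IAO basis, by charge the IAO charge, at B3LYP-D3(BJ)/def2-SVP. The breaking C6-H6 bond stands at a C6-H6 bond order of 0.16 at the transition state, and the breaking C4-H4 bond at a C4-H4 bond order of 0.66. C6-H6 has covered 83% of the way to its product bond order, and C4-H4 has covered 29% of the way to its product bond order. The blind forecast that C6-H6 would be further along than C4-H4 at the transition state holds: C6-H6 is further along than C4-H4 at the transition state. Now the two forming bonds: H9-H6 has covered 75% of the way to its product bond order at the transition state, while C6-H4 has covered 23% of the way to its product bond order.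

In what sequence do the changes run? Along the path O9-H9 changes before C4-H4, and along the path C6-H4 lags behind C6-H6. Does the path pause anywhere, and where on it does the saddle point lie? The path has a single stage, and the saddle point is central. On average the several forming and breaking bonds stand at 57% of their change in bond order at the transition state.

How high is the climb? For the energies, barriers are counted from the minimum at the reactant end of the path; unless something else is named they are given in electronic energy, in the gas phase, at ωB97M-V/def2-TZVP//B3LYP-D3(BJ)/def2-SVP. The calculation arrives at a 99.8 kcal/mol barrier in electronic energy above the minimum at the reactant end of the path at ωB97M-V/def2-TZVP//B3LYP-D3(BJ)/def2-SVP in the gas phase. The blind forecast of 106.0 kcal/mol for the barrier in electronic energy above the minimum at the reactant end of the path at ωB97M-V/def2-TZVP//B3LYP-D3(BJ)/def2-SVP in the gas phase was 6.2 kcal/mol too high. Where does the step end? It closes with a 20.8 kcal/mol reaction energy in electronic energy between the minima at the two ends of the path at ωB97M-V/def2-TZVP//B3LYP-D3(BJ)/def2-SVP in the gas phase.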